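The bonds to make and break stand in the drawing `Fc1cc(F)cc(C[S:9][O:2][CH2:4][C:5]#[CH:3])c1>>Fc1cc(F)cc(C[S@:9]([CH:3]=[C:5]=[CH2:4])=[O:2])c1`: C3-S9 forms, joining sulfur to the terminal alkyne carbon, and C4-O2 breaks, parting oxygen from its methylene carbon. The reacting part of the molecule on the left is one open chain. Sulfur S9 carries a benzylic methylene on one side and oxygen O2 on the other by single bonds; O2 sits on the methylene carbon C4, C4 sits on the alkyne carbon C5, and the triple bond of C5 runs to the terminal carbon C3, which bears one hydrogen. The benzene ring on that benzylic methylene carries two fluorines, each meta to the benzylic carbon. At the transition state the atoms S9, O2, C4, C5 and C3 form a ring of five atoms. New in the product is an allene attached to sulfur: C3 keeps its hydrogen and now has S9 on it, C5 has a double bond to each neighbour, and C4 ends the chain as a methylene. S9 now has a double bond to O2 and is drawn as a stereocentre.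

As drawn, this reaction is a [2,3]-sigmatropic rearrangement of a propargylic sulfenate to an allenyl sulfoxide; a card (the numbers of one class's reactions, counted together) of that class is counted over 38 such reactions that we have computed ourselves; without exception they start from a prop-2-ynyl sulfenate whose sulfur stands on a CH2 group. Measured from the minimum at the reactant end of the path, every barrier here is an electronic energy at ωB97M-V/def2-TZVP//B3LYP-D3(BJ)/def2-SVP in the gas phase. From 22.3 kcal/mol to 24.0 kcal/mol run the middle eight tenths of the card's barriers; the median of all is 23.1 kcal/mol. As an estimate for a member left out, the median of the others has a mean absolute error of 0.5 kcal/mol; for 100% of the members it lies within two kcal/mol. Without this reaction in the count the card's median, its estimate, is 23.1 kcal/mol. This reaction's barrier from the calculation itself is 24.1 kcal/mol. This reaction's barrier falls at the upper edge of the span of eight of ten of the card's barriers, within 0.1 kcal/mol of that end. The estimate came out 1.0 kcal/mol too low, a miss larger than the card's mean error of 0.5 kcal/mol. At the saddle point, in eight of ten of the card's reactions C3-S9 measures between 2.27 Å and 2.37 Å; the card's estimate is 2.31 Å, the calculated length 2.35 Å; in eight of ten of the card's reactions C4-O2 measures between 1.83 Å and 1.94 Å; the card's estimate is 1.87 Å, the calculated length 1.86 Å.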